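`[CH:3]#[N+:7][CH2-:9].CC(C)(C)C(=O)[CH:4]=[CH2:6]`

Two carbon-carbon bonds have to be made here: C3-C4 forms and C9-C6 forms. Nothing drawn as a bond is broken outright. The whole change, with labels on the reacting atoms, is `[CH:3]#[N+:7][CH2-:9].CC(C)(C)C(=O)[CH:4]=[CH2:6]>>CC(C)(C)C(=O)[C@H:4]1[CH:3]=[N:7][CH2:9][CH2:6]1`.

Look at the two starting materials. One is `[CH:3]#[N+:7][CH2-:9]`, a three-atom chain with C3 at one end, a positively charged N7 in the middle and a negatively charged methylene carbon, C9, at the other end. The other is `CC(C)(C)C(=O)[CH:4]=[CH2:6]`, a vinyl ketone that carries a tert-butyl group on the carbonyl carbon. C4 is the alkene carbon next to the carbonyl group, and C6 is the terminal methylene carbon. The product `CC(C)(C)C(=O)[C@H:4]1[CH:3]=[N:7][CH2:9][CH2:6]1` is a five-membered ring holding one nitrogen atom. In it C4 still bears the acyl group and is now joined to C3, while C6 is joined to C9. The alkene bond C4-C6 drops to a single bond in the ring, and the triple bond C3-N7 drops to a double bond. The formal charges on N7 and C9 are gone in the product.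

That leaves a few plain questions. Where do the atoms stand at the start of the stretch in which the bonds change, and what is the energy there? Where on that stretch does the transition state lie? How long are the two new bonds at the top, and how high is the top? Does everything happen in a single pass, or is there a stop on the way?

Two conventions come ahead of any number. On energies, unless something else is named, an energy here is an electronic energy at B3LYP-D3(BJ)/def2-SVP in the gas phase, and a barrier is counted from the complex of the two partners. On the bonds, by bond order is meant the Wiberg bond order in the IAO basis.

Start at the reactant end and look at the two gaps that must close, one between C3 and C4 and one between C9 and C6. The calculation finds that at 2% of the stretch of the path in which the bonds change the electronic energy at B3LYP-D3(BJ)/def2-SVP in the gas phase is 2.0 kcal/mol above the complex of the two partners, with C3-C4 at 2.83 Å (bond order 0.05), C9-C6 at 2.73 Å (0.08).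

The next thing to look at is the top of the hill, with the same two carbon-carbon distances in view. At the saddle point the ketone's carbonyl group is s-cis to the reacting C4-C6 double bond. On its place along the way, the transition state comes at 29% of the stretch of the path in which the bonds change. In the optimised structure, at 29% of the stretch of the path in which the bonds change the electronic energy at B3LYP-D3(BJ)/def2-SVP in the gas phase is 4.7 kcal/mol above the complex of the two partners, with C3-C4 at 2.57 Å (bond order 0.17), C9-C6 at 2.35 Å (0.28). As for its character, judged by how far the bond changes have come, the transition state is early.

What of the course as a whole? Along the path the bonds change in one stage.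

What remains is the height of the hill itself. Along the path just followed, the computed result is a barrier of 4.7 kcal/mol in electronic energy above the complex of the two partners at B3LYP-D3(BJ)/def2-SVP in the gas phase. A single-point energy on the same geometries gives a barrier of 6.2 kcal/mol in electronic energy above the complex of the two partners at ωB97M-V/def2-TZVP//B3LYP-D3(BJ)/def2-SVP in the gas phase.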